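On the reactant as drawn in `[H]/N=[C:9](C)/[CH:3]=[CH:4]\[O:5]O>>[H]/N=[C:9](\C)[O:5]O.[CH:4]#[CH:3]`, a methyl group and an imine nitrogen sit on C9, and a hydroperoxy group sits on C4 through O5. Sorted by what happens to the bonds, this step stands with steps that start from one molecule, from a public data set, recomputed alike, in which likewise a carbon-oxygen bond forms, a carbon-carbon bond breaks, a carbon-oxygen bond breaks and a carbon-carbon double bond becomes a triple bond. The sorting looks at the changing bonds and at which of them share an atom, at nothing beyond in the molecule; the members hold up to 10 non-hydrogen atoms.

The reactant is one open-chain molecule, an imine whose carbon C9 is joined to an alkene at C3. The nitrogen is double-bonded to C9 and bears one hydrogen. C3 and C4 are the two alkene carbons, each with one hydrogen, and the double bond between them is drawn with C9 and O5 cis. O5 is the inner oxygen of the peroxide link; the outer oxygen carries a hydrogen. C9 has no hydrogen of its own. The C9-O5 bond forms, the C9-C3 bond breaks and the C4-O5 bond breaks. The C4-C3 bond rises to a triple bond. At the saddle point C9, C3, C4 and O5 make up a ring of four atoms. Two molecules come out: acetylene, made of C3 and C4, and an imine in which C9 now bears O5 where it bore C3, a hydroperoxy group on the imine carbon.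

On geometries from B3LYP-D3(BJ)/def2-SVP throughout: electronic energies in the gas phase, with barriers from the minimum at the reactant end of the path. -4.9 kcal/mol: by so much this step's barrier moves from B3LYP-D3(BJ)/def2-SVP, 96.8 kcal/mol, to ωB97M-V/def2-TZVP, 91.9 kcal/mol. Its class, 87 steps computed alike, has a median of +0.3 kcal/mol for that change, with eight of ten from -4.0 kcal/mol to +4.1 kcal/mol: this step lies under the lower end of that span. In the median the class hardly moves, by +0.3 kcal/mol: what matters is the allowance; for a next step computed alike expect the barrier at ωB97M-V/def2-TZVP within 4.3 kcal/mol of its barrier at B3LYP-D3(BJ)/def2-SVP plus the class's median: of the steps counted, eight of ten or more bear that out. Taken as it is, this step's barrier at B3LYP-D3(BJ)/def2-SVP misses the one at ωB97M-V/def2-TZVP by 4.9 kcal/mol; the sum with the median, 97.1 kcal/mol, is 5.2 kcal/mol off, outside the allowance; for this one step adding the median widens the miss. The 87 steps counted include this step.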